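Notes to self on the ring opening of `C[N:7]1[NH:3][CH:9](O)[CH2:5][CH:6]1N`. Start with what is drawn. The reactant is a saturated five-membered ring with two neighbouring nitrogens, N7 and N3, and three carbons, C9, C5 and C6. N7 carries a methyl group, N3 carries a hydrogen. C9 bears a hydroxyl group, C6 bears an amino group, and C5 is a plain methylene between them. The whole step is `C[N:7]1[NH:3][CH:9](O)[CH2:5][CH:6]1N>>C/[N:7]=[NH+:3]/[CH-:9]O.N[CH:6]=[CH2:5]`. Two ring bonds go: C9-C5 breaks and C6-N7 breaks. That cuts the ring into a three-atom piece, `C/[N:7]=[NH+:3]/[CH-:9]O`, drawn with a positive charge on N3 and a negative one on C9, where N7-N3 rises to a double bond, and a two-carbon piece, `N[CH:6]=[CH2:5]`, where C6-C5 rises to a double bond and C6 keeps its amino group.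

Now the guess from structures alone. The forecaster reasoned that two sigma bonds are traded for weaker pi bonds and a charge-separated fragment, so the barrier should be high. It reasoned that the amino and hydroxyl groups would moderate that barrier somewhat. On sequence, the forecaster argued that the amino lone pair would stabilise electron deficiency growing at C6, so C6-N7 should loosen before C9-C5. The hydroxyl group was thought to be a poor stabiliser of the negative centre at C9, so C9-C5 was expected to lag. The forecaster pictured one passage with a single transition state and no intermediate. The forecaster judged the step endothermic, so the transition state should lie late and look like the separated fragments.

Conventions before any number: barriers are counted from the minimum at the reactant end of the path; unless something else is named they are given in electronic energy, in the gas phase, at B3LYP-D3(BJ)/def2-SVP. Also, by bond order is meant the Wiberg bond order in the IAO basis, by charge the IAO charge.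

Walking the path from the reactant end, the things to watch are the two ring bonds that have to go. Near the start of the stretch, at 3% of the stretch of the path in which the bonds change the electronic energy at B3LYP-D3(BJ)/def2-SVP in the gas phase is 12.6 kcal/mol above the minimum at the reactant end of the path, with C9-C5 at 1.58 Å (bond order 0.95), C6-N7 at 1.66 Å (0.85).

Next I look at the middle of the stretch, again at the same two bonds and at the energy. There, at 50% of that stretch the energy is 51.4 kcal/mol, with C9-C5 at 2.09 Å (bond order 0.51), C6-N7 at 2.23 Å (0.40).

How many stages does this amount to? The blind forecast that the path would run in one stage holds: along the path the bonds change in one stage. On the sequence of the two cleavages, the forecast that C6-N7 would change before C9-C5 along the path has the numbers leaning in its favour: they put C6-N7 ahead, though not by enough on every measure for a firm call.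

Where does the saddle point sit? In the calculation the transition state lies at 64% of the stretch of the path in which the bonds change. As to its position, the blind forecast that the transition state would be late holds: judged by how far the bond changes have come, the transition state is late.

How high is the top? The path tops out with a 54.1 kcal/mol barrier in electronic energy above the minimum at the reactant end of the path at B3LYP-D3(BJ)/def2-SVP in the gas phase. A single-point energy on the same geometries gives a 65.7 kcal/mol barrier in electronic energy above the minimum at the reactant end of the path at ωB97M-V/def2-TZVP//B3LYP-D3(BJ)/def2-SVP in the gas phase. For the height itself, the blind forecast of 38.0 kcal/mol for the barrier in electronic energy above the minimum at the reactant end of the path at B3LYP-D3(BJ)/def2-SVP in the gas phase came out 16.1 kcal/mol too low.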